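Start with the groups on the reacting atoms in `C/[N:2]=[CH:5]\O.N/[N:7]=[CH:3]/N>>C[N:2]1[C@@H:5](O)[N:7](N)[C@@H:3]1N`: a methyl group on N2, a hydroxyl group and a hydrogen on C5, an amino group on N7, and an amino group and a hydrogen on C3. Its class: steps of two public data sets, computed anew, in which bonds between the same elements form, break and change their order in the same pattern. What are you looking at? Two small open-chain molecules, each neutral as drawn, and each holds one carbon-nitrogen double bond. In the molecule with the methyl group, that double bond is C5-N2. Its nitrogen N2 carries the methyl group, and its carbon C5 carries the hydroxyl group and one hydrogen. In the other molecule the double bond is C3-N7. Its nitrogen N7 carries an amino group, which places a nitrogen-nitrogen single bond right beside the reacting pair, and its carbon C3 carries a second amino group and one hydrogen. That molecule therefore holds three nitrogen atoms.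

Which atom meets which? Read the labels across the arrow: each carbon bonds to the nitrogen of the other molecule. C5-N7 forms, and N2-C3 forms. Those are the two new bonds. C5-N2 drops to a single bond, and C3-N7 drops to a single bond. Does anything leave? No atom leaves, and every hydrogen stays on the atom that carried it. What shape do the reacting atoms take at the saddle point? They form a ring of four atoms there.

The product is a four-membered ring with two nitrogens and two carbons in alternation, and all four of its ring bonds are single. C5 and C3 each now sit between N2 and N7, and both carbons are drawn as stereocentres. Geometries from B3LYP-D3(BJ)/def2-SVP; on them electronic energies in the gas phase, barriers from the separated molecules. This step's barrier reads 51.6 kcal/mol at M06-2X/def2-TZVP and 50.6 kcal/mol at ωB97M-V/def2-TZVP, a move by -1.0 kcal/mol. Over 31 steps of the class, computed alike, that change has a median of -1.2 kcal/mol; its middle eight tenths run from -1.6 kcal/mol to -0.9 kcal/mol: this step lies inside that span. The barrier at M06-2X/def2-TZVP with the class's median added came within 0.4 kcal/mol of the barrier at ωB97M-V/def2-TZVP in eight of ten or more of these steps: allow for as much on a next step of the class. For this step the sum is 50.4 kcal/mol and the barrier at ωB97M-V/def2-TZVP 50.6 kcal/mol: 0.2 kcal/mol apart, within the allowance; taken as it is, the barrier at M06-2X/def2-TZVP misses that at ωB97M-V/def2-TZVP by 1.0 kcal/mol; this step is one of the 31 steps counted.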